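`CC(=O)[N-:2]/[N+:1](C)=[N:7]/C.C/[CH:6]=[CH:8]/CC#N`

An acetyl group sits on N2, a methyl group on N1 and a methyl group on N7, while a methyl group sits on C6 and a cyanomethyl group on C8 in the reaction as drawn: `CC(=O)[N-:2]/[N+:1](C)=[N:7]/C.C/[CH:6]=[CH:8]/CC#N>>CC(=O)[N:2]1[N:1](C)[N:7](C)[C@H:8](CC#N)[C@H:6]1C`. The step drawn here, read from left to right, is a 1,3-dipolar cycloaddition of an azimine to an alkene.

The azimine is a chain of three nitrogen atoms, and two of them carry formal charges. N1, the middle atom, bears the formal positive charge; it is joined to N2 by a single bond and to N7 by a double bond. N2 bears the formal negative charge, and the carbonyl carbon of the acetyl group is bonded directly to it. N7 is formally uncharged. The alkene has a double bond between C6 and C8, and each of these two carbons bears one hydrogen. Its methyl and cyanomethyl groups are drawn trans across that double bond, and one methylene carbon separates the cyano group from C8.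

Two bonds form in this step. N7-C8 forms, joining the methyl-bearing end of the azimine to the alkene carbon with the cyanomethyl group. N2-C6 forms, joining the acetyl-bearing end to the alkene carbon with the methyl group. N7-N1 drops to a single bond, and C8-C6 drops to a single bond. The product is a neutral five-membered ring of three adjacent nitrogen atoms and two adjacent carbon atoms, and C6 and C8 are now stereocentres. The transition state of this step has the endo shape.

The geometries come from B3LYP-D3(BJ)/def2-SVP; the barriers, electronic energies in the gas phase, count from the separated molecules. -0.8 kcal/mol: by so much this step's barrier moves from M06-2X/def2-TZVP, 13.2 kcal/mol, to ωB97M-V/def2-TZVP, 12.4 kcal/mol. The 154 steps of its class computed alike show -0.6 kcal/mol in the median for that change, eight of ten between -1.4 kcal/mol and +0.2 kcal/mol: this step lies inside that span. The barrier at M06-2X/def2-TZVP with the class's median added came within 0.8 kcal/mol of the barrier at ωB97M-V/def2-TZVP in eight of ten or more of these steps: allow for as much on a next step of the class. On this step itself 13.2 kcal/mol with the median added gives 12.6 kcal/mol, 0.2 kcal/mol from the 12.4 kcal/mol at ωB97M-V/def2-TZVP: within that allowance.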